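Start with what sits on the reacting atoms. In `C=CC[N+:7](=[CH2:8])[O-:9]` the nitrogen N7 carries a formal positive charge and an allyl group; it is double-bonded to an unsubstituted methylene carbon, C8, and single-bonded to O9, which carries the formal negative charge. In `C[C:3](C=O)=[CH2:2]` the alkene has a bare methylene end, C2, while the other alkene carbon, C3, holds both a methyl group and the aldehyde group.

The product `C=CC[N:7]1[CH2:8][C@:3](C)(C=O)[CH2:2][O:9]1` is a five-membered ring made of N7, C8, C3, C2 and O9. To get there, C8-C3 forms and O9-C2 forms. C8-N7 drops to a single bond, and C3-C2 drops to a single bond as well. C3 ends up bonded to four different carbon groups: the methyl group, the aldehyde group, C8 and C2. The allyl group on N7 and the aldehyde group are drawn unchanged on both sides of the arrow.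

At the saddle point the reacting atoms form a ring of five atoms, in the endo arrangement and with the unsaturated aldehyde s-cis. The saddle point and the minima on both sides of it were optimised at B3LYP-D3(BJ)/def2-SVP in the gas phase; every other level is a single point on those geometries.

For somebody who wants to quote a barrier for this ring closure, two questions are open. How high is the barrier at the level of the geometries? What does each of the other levels give for it?

A word on conventions comes before any energy: what follows is electronic energy at B3LYP-D3(BJ)/def2-SVP in the gas phase wherever nothing else is named, with each barrier counted from the separated molecules.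

The climb to the saddle point is a 2.1 kcal/mol barrier in electronic energy above the separated molecules at B3LYP-D3(BJ)/def2-SVP in the gas phase. Taking the remaining levels by name, one after another, the next entry for this saddle point is an 11.2 kcal/mol barrier in electronic energy above the separated molecules at B3LYP/def2-SVP//B3LYP-D3(BJ)/def2-SVP in the gas phase. Then comes a 7.7 kcal/mol barrier in electronic energy above the separated molecules at M06-2X/def2-TZVP//B3LYP-D3(BJ)/def2-SVP in the gas phase. The fourth value is a 9.9 kcal/mol barrier in electronic energy above the separated molecules at ωB97X-D/def2-TZVP//B3LYP-D3(BJ)/def2-SVP in the gas phase.

How much energy does the closed ring release? The geometry's own level has a reaction energy in electronic energy between the separate, relaxed molecules of the two sides at B3LYP-D3(BJ)/def2-SVP in the gas phase that comes to -25.8 kcal/mol. In the same order of levels, the calculation finds a reaction energy in electronic energy between the separate, relaxed molecules of the two sides at B3LYP/def2-SVP//B3LYP-D3(BJ)/def2-SVP in the gas phase that comes to -17.8 kcal/mol. After it stands a reaction energy in electronic energy between the separate, relaxed molecules of the two sides at M06-2X/def2-TZVP//B3LYP-D3(BJ)/def2-SVP in the gas phase that comes to -28.9 kcal/mol. The list closes with a reaction energy in electronic energy between the separate, relaxed molecules of the two sides at ωB97X-D/def2-TZVP//B3LYP-D3(BJ)/def2-SVP in the gas phase that comes to -26.8 kcal/mol.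

Now the shifts in the barrier against the geometry's own level. Going from B3LYP-D3(BJ)/def2-SVP to B3LYP/def2-SVP//B3LYP-D3(BJ)/def2-SVP, in electronic energy in the gas phase, raises the barrier, counted from the separated molecules, by 9.1 kcal/mol. Going from B3LYP-D3(BJ)/def2-SVP to M06-2X/def2-TZVP//B3LYP-D3(BJ)/def2-SVP, in electronic energy in the gas phase, raises the barrier, counted from the separated molecules, by 5.6 kcal/mol. Going from B3LYP-D3(BJ)/def2-SVP to ωB97X-D/def2-TZVP//B3LYP-D3(BJ)/def2-SVP, in electronic energy in the gas phase, raises the barrier, counted from the separated molecules, by 7.8 kcal/mol.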